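Start with the groups as drawn in `[H]/[N:9]=[CH:4]/[CH:1](O)[CH:8]=O>>O=[CH:8][NH:9]/[CH:4]=[CH:1]/O`: the reactant is a three-carbon chain with a formyl group at one end, an imine at the other, and a hydroxyl group on the carbon between them. Its class: steps of two public data sets, computed anew, in which bonds between the same elements form, break and change their order in the same pattern. C8 is the aldehyde carbon, with its doubly bonded oxygen and one hydrogen. It is attached to C1, the middle carbon, which bears the hydroxyl group and one hydrogen. C4 is the imine carbon: it is joined to C1, bears one hydrogen, and is doubly bonded to N9. Besides C4, N9 bears one hydrogen and no carbon group. The four reacting atoms are N9, C4, C1 and C8, linked in that order as an open chain, with N9 and C8 at its two ends. These two ends share no bond in the reactant. The hydroxyl oxygen and the aldehyde oxygen stay on the carbons that carry them, and every hydrogen stays on its atom.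

The step shifts the formyl group from carbon to nitrogen. The new bond N9-C8 forms between the two ends of the chain, and C8-C1 breaks in the same step. C1-C4 rises to a double bond, and N9-C4 drops to a single bond. At the saddle point, N9, C4, C1 and C8 form a ring of four atoms. The product is a formamide with an enol on its nitrogen: N9 now bears the formyl group, and the hydroxyl group on C1 stands on the new carbon-carbon double bond.

On geometries from B3LYP-D3(BJ)/def2-SVP throughout: electronic energies in the gas phase, with barriers from the minimum at the reactant end of the path. 55.6 kcal/mol at M06-2X/def2-TZVP, 56.1 kcal/mol at ωB97M-V/def2-TZVP: this step's barrier moves by +0.5 kcal/mol between the two. In its class, 282 steps computed alike, the same change comes to -0.1 kcal/mol in the median and to between -0.8 kcal/mol and +1.0 kcal/mol in eight of ten: this step lies inside that span. A small median move, -0.1 kcal/mol: what counts on a next step of this class computed alike is the allowance, 1.1 kcal/mol around the barrier at M06-2X/def2-TZVP with the median added: it held in eight of ten or more of these steps. This step's own sum, 55.5 kcal/mol, misses its barrier at ωB97M-V/def2-TZVP by 0.6 kcal/mol: within the allowance; taken as it is, the barrier at M06-2X/def2-TZVP misses that at ωB97M-V/def2-TZVP by 0.5 kcal/mol; this step is itself among the 282 steps counted.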